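`c1cc[c:2]([N+:8]#[C-:1])c(C2CC2)c1`

What exactly changes in this molecule when the group on its benzene ring is rebuilt, and which atoms take part?

Look first at what sits around the reacting atoms. C2 is a carbon of a benzene ring, and it carries the isocyano group through N8. The ring carbon right beside C2 carries a cyclopropyl group. The other ring neighbour of C2 carries a hydrogen. Here is the step as drawn: `c1cc[c:2]([N+:8]#[C-:1])c(C2CC2)c1>>c1cc[c:2]([C:1]#[N:8])c(C2CC2)c1`. The step drawn here, read from left to right, is a rearrangement of an isocyanide to a nitrile.

Now take the reactant slowly. The group on the ring is a chain of two atoms. N8 is bonded to C2 and joined to C1 by a triple bond, and C1 is the terminal atom, bonded to nothing else. The formal charges are drawn on these two atoms: plus on N8, minus on C1. The molecule as a whole is neutral. So the group is attached to the ring through its nitrogen, and its carbon stands at the free end.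

Two bonds change: C2-N8 breaks, and C2-C1 forms. Both bonds share C2, and their other ends, N8 and C1, are the two atoms of the one group. The triple bond between N8 and C1 is drawn on both sides of the arrow, so it is absent from the bonds that change.

The benzene ring has six carbons and four hydrogens on both sides of the arrow. The cyclopropyl group, a ring of three carbons, is also drawn the same on both sides, and none of its bonds changes.

In the product, C2 bears C1, N8 is the terminal atom, and the formal charges are gone: a cyano group stands on the ring, still beside the cyclopropyl group.

In this class one molecule passes through the saddle point; level, geometries and harmonic frequencies: B3LYP-D3(BJ)/def2-SVP, gas phase; both barriers count from the reactant at its lowest located minimum. Zero-point energy is what a molecule's vibrations keep at absolute zero; a barrier takes in its change from starting point to saddle point. In electronic energy 42.1 kcal/mol, with zero-point energy 40.4 kcal/mol: this reaction's correction comes to -1.7 kcal/mol. Over 192 counted reactions of the class: a median of -1.6 kcal/mol, -1.8 kcal/mol to -1.6 kcal/mol for four in five. Taking 1.6 kcal/mol off the electronic barrier of each of these reactions gave the one with zero-point energy to within 0.2 kcal/mol in at least four cases in five: the margin to keep. What the median correction gives here, 40.5 kcal/mol, misses the computed 40.4 kcal/mol by 0.1 kcal/mol: inside the margin.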